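The bonds to be made and broken are read from the labels of the reaction `C[C:3](=[CH2:8])[CH3:9].C[C:5](N)=[CH2:2]>>C[C:5](N)([CH3:2])[CH2:8][C:3](C)=[CH2:9]`: C5-C8 and C2-H9 form, and C9-H9 breaks. The bonds that change in this step: a carbon-carbon bond forms, a carbon-hydrogen bond forms, a carbon-hydrogen bond breaks, a carbon-carbon single bond becomes a double bond and two carbon-carbon double bonds become single bonds; the members of its class, steps that start from two molecules, drawn from a public data set and recomputed here, share this pattern. For the class it counts which bonds change and which of them share an atom, nothing else in the molecules; no member has more than 10 non-hydrogen atoms.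

The molecule that loses H9 is isobutene, `[CH2:8]=[C:3](C)[CH3:9]`: its carbon C3 carries an unlabelled methyl group, the methylene end C8 through a double bond, and a further methyl carbon, C9, which holds H9. Its partner is the enamine `[CH2:2]=[C:5](C)N`: C5 carries an amino group and a methyl group, and a double bond joins it to the methylene end C2. The new carbon-carbon bond links C5, the carbon that bears nitrogen, to C8, which bears two hydrogens. C3-C8 drops to a single bond, C5-C2 drops to a single bond, and C9-C3 rises to a double bond. At the saddle point the reacting atoms C2, H9, C9, C3, C8 and C5 form a ring of six atoms. The product, `[CH2:9]=[C:3](C)[CH2:8][C:5](C)([CH3:2])N`, is an amine in which C5 now bears the amino group, two methyl groups, one of them C2, and C8 as a methylene link to C3, and C3 bears a methyl group and the new terminal methylene C9.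

Counted from the separated molecules: electronic energies, gas phase, geometries from B3LYP-D3(BJ)/def2-SVP throughout. This step's barrier is 40.2 kcal/mol at M06-2X/def2-TZVP and 41.3 kcal/mol at ωB97M-V/def2-TZVP: it moves by +1.1 kcal/mol. Of its class 41 steps are computed alike: for them that move has a median of +1.1 kcal/mol, and eight of ten lie between +0.5 kcal/mol and +1.5 kcal/mol: this step lies inside that span. A next step of this class computed alike: its barrier at M06-2X/def2-TZVP plus the class's median, give or take 0.6 kcal/mol, is what to expect at ωB97M-V/def2-TZVP: it held in eight of ten or more of these steps. Left as it stands, this step's 40.2 kcal/mol at M06-2X/def2-TZVP lies 1.1 kcal/mol from its barrier at ωB97M-V/def2-TZVP; the class's median added gives a sum of 41.3 kcal/mol, 0.0 kcal/mol away: within the allowance. This step is itself among the 41 steps counted.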